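`CC(C)(C)[CH2:5]/[CH:7]=[CH:8]\[CH:1]=[CH:10]/[CH:4]=[CH2:9]>>CC(C)(C)/[CH:5]=[CH:7]/[CH:8]=[CH:1]\[CH:10]=[CH:4]/[CH3:9]`

`FC(F)(F)c1ccc([CH2:5]/[CH:7]=[CH:8]\[CH:1]=[CH:10]/[CH:4]=[CH2:9])cc1>>FC(F)(F)c1ccc(/[CH:5]=[CH:7]/[CH:8]=[CH:1]\[CH:10]=[CH:4]/[CH3:9])cc1`

The two reactions drawn here belong to one class: read from left to right, each is a [1,7]-sigmatropic hydrogen shift.

The single change between the two structures is the group on C5: a tert-butyl group in the tert-butyl member, a 4-(trifluoromethyl)phenyl group in the 4-(trifluoromethyl)phenyl member. Each reactant is an open-chain triene of seven carbons, running C5, C7, C8, C1, C10, C4, C9. C5 is a saturated carbon that carries the group and two hydrogens, one of them H5; C9 is the terminal methylene carbon. Double bonds join C7-C8, C1-C10 and C4-C9. In both reactions H5 passes from one end of the chain to the other: H5-C9 forms and H5-C5 breaks. In the same step, C5-C7, C8-C1 and C10-C4 each rise to a double bond, while C7-C8, C1-C10 and C4-C9 each drop to a single bond. The changed group stands directly on a reacting atom, C5, which loses a bond to hydrogen. In the tert-butyl member, C5 is bonded to a quaternary carbon bearing three methyl groups. In the 4-(trifluoromethyl)phenyl member, C5 is bonded to a benzene ring, and the trifluoromethyl group stands para to C5 on that ring. The atoms within either group keep their bonds as drawn. Each product is a triene in which C5 is a doubly bonded carbon carrying the group and C9 is a methyl carbon holding the former H5.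

The energies at both levels rest on the geometries optimised at B3LYP-D3(BJ)/def2-SVP; either member's barrier starts from the reactant at its lowest located minimum; the barriers are given in electronic energy, in the gas phase; gaps of 1.0 kcal/mol or less are left uncalled. At B3LYP-D3(BJ)/def2-SVP, the tert-butyl member has a barrier of 21.4 kcal/mol and the 4-(trifluoromethyl)phenyl member one of 18.1 kcal/mol, a gap of 3.3 kcal/mol with the 4-(trifluoromethyl)phenyl member as the lower. The barriers at ωB97M-V/def2-TZVP are 27.5 kcal/mol for the tert-butyl member and 25.0 kcal/mol for the 4-(trifluoromethyl)phenyl member; the gap is 2.5 kcal/mol, and the lower barrier is the 4-(trifluoromethyl)phenyl member's. The tert-butyl member's barrier moves by +6.1 kcal/mol from B3LYP-D3(BJ)/def2-SVP to ωB97M-V/def2-TZVP, the 4-(trifluoromethyl)phenyl member's by +6.9 kcal/mol; taken as the 4-(trifluoromethyl)phenyl member's barrier less the tert-butyl member's, the gap is -3.3 kcal/mol at B3LYP-D3(BJ)/def2-SVP and -2.5 kcal/mol at ωB97M-V/def2-TZVP, a move of 0.8 kcal/mol. Over 164 counted pairs, made of 66 reactions of this class, a single barrier moves by a median of 6.2 kcal/mol, the gap of a pair by a median of 0.5 kcal/mol, signs left aside; eight of ten gaps stay within 0.8 kcal/mol; the order that is called at B3LYP-D3(BJ)/def2-SVP, in 102 pairs, stands at ωB97M-V/def2-TZVP in 79, is turned round in none and is too close to call in 23; the count takes in this pair too. Turning to a further pair of the class, take the gap at B3LYP-D3(BJ)/def2-SVP as the estimate of the gap at ωB97M-V/def2-TZVP, usually to within 0.8 kcal/mol; the barriers themselves move at least twice as far: 6.2 kcal/mol in the median against 0.5 kcal/mol; the 0.8 kcal/mol comes from the spread of the gaps' moves and says nothing of the error of either level. This pair's own move of the gap, 0.8 kcal/mol, lies within the 0.8 kcal/mol that covers eight cases of ten; the order of the two holds, with the 4-(trifluoromethyl)phenyl member the lower at B3LYP-D3(BJ)/def2-SVP as at ωB97M-V/def2-TZVP.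

How often such an estimate holds was counted on some computed cases of the class; for further cases it may hold less often.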